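Which of the two new bonds has come further when this reaction reaches its transition state? The step as drawn is `CCC[C:9]#[N+:6][CH2-:7].CN(C)[C:3]#[N:4]>>CCC[C:9]1=[N:6][CH2:7][N:4]=[C:3]1N(C)C`. As drawn, from left to right, this step is a 1,3-dipolar cycloaddition of a nitrile ylide to a cyano group. Partner A is `[CH2-:7][N+:6]#[C:9]CCC`, which bears N6, C7 and C9, and partner B is `CN(C)[C:3]#[N:4]`, which bears C3 and N4. The product holds a five-membered ring. Two bonds have to form, C9-C3 and C7-N4. C9 carries a propyl chain, C7 is a methylene end, and C3 carries the dimethylamino group. C3-N4 is drawn triple in partner B and double in the product, and C9-N6 triple in partner A and double in the product, while C7-N6 is drawn single on both sides of the arrow.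

How long are the forming bonds at the saddle point? The optimised structure has a single imaginary frequency of 286i cm-1 and lengths of 2.39 Å for C9-C3 and 2.34 Å for C7-N4 at the transition state. For comparison, the finished ring has a C9-C3 distance of 1.51 Å at the product end of the path and a C7-N4 distance of 1.44 Å. How far have these bonds changed? The charges are IAO charges and the bond orders are of Wiberg's kind, in the IAO basis. The saddle point carries C9-C3 with a bond order of 0.24 at the transition state and C7-N4 with a bond order of 0.21. On average the two forming bonds stand at 22% of their change in bond order. At the transition state, C9-C3 and C7-N4 are about equally far along, with a synchronicity of 0.93 at the transition state. Among the existing bonds, the same structure has C3-N4 with a bond order of 2.49 at the transition state and C7-N6 with a bond order of 1.55. Where does this structure lie between the two ends? The transition state is early, and the path has a single stage.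

What follows is free energy (harmonic, 1 M) at B3LYP-D3(BJ)/def2-SVP in the gas phase, with each barrier counted from the complex of the two partners, wherever nothing else is named. Which pairing of frontier orbitals lies closer in energy? The gap from the HOMO of partner A to the LUMO of partner B, 6.2 eV, is smaller than the gap from the HOMO of partner B to the LUMO of partner A, 6.6 eV. What happens to the charge on the two atoms of the new carbon-nitrogen contact? The calculation places a charge of -0.28 e on C7 at the reactant end of the path, and then a charge of -0.13 e on C7 at the transition state. Across the contact it has a charge of -0.33 e on N4 at the reactant end of the path, and then a charge of -0.38 e on N4 at the transition state.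

How high is the climb to this structure, and where does the step end? The calculation arrives at a barrier that comes to 15.7 kcal/mol above the complex of the two partners, in free energy (harmonic, 1 M) at B3LYP-D3(BJ)/def2-SVP in the gas phase. The step closes with a -51.8 kcal/mol reaction energy between the minima at the two ends of the path, in free energy (harmonic, 1 M) at B3LYP-D3(BJ)/def2-SVP in the gas phase.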